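A: On seeing the structures, the forecaster thought of one cyclic reshuffle of six atoms. The starting sulfide is `Fc1cccc([C:8]([S:4][CH2:6][CH:5]=[CH2:9])=[CH2:2])c1`, and what it turns into is `Fc1cccc([C:8](=[S:4])[CH2:2][CH2:9][CH:5]=[CH2:6])c1`.

B: Read the bonds off for me.

A: Sulfur S4 carries an allyl group through C6. It also sits on C8, which bears the fluorinated aryl ring and the methylene end C2. C2-C9 forms. S4-C6 breaks. C8-S4 rises to a double bond, and C6-C5 rises to a double bond as well. C2-C8 drops to a single bond, and C5-C9 drops to a single bond too.

B: How did the forecaster get from there to a height for the barrier?

A: The forecaster reasoned that the sulfur-carbon bond is long and weak, so that loosening it should cost little energy. It thought that the aryl group on C8 would conjugate with the growing carbon-sulfur double bond, and that this should bring the barrier down somewhat further. The fluorine in the meta position was expected to count for very little.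

B: And the geometry?

A: The forecaster assumed a stretched forming bond of the kind it thought typical for such rearrangements. The breaking bond starts from a longer single bond, so it should be the longer of the two gaps at the saddle point. Making and breaking were expected to be roughly balanced. The forecaster judged that the aryl group would push the structure toward neither end, so the transition state should be central.

B: Then the calculation. What does the saddle point look like?

A: The reacting atoms form a ring of six atoms in a chair shape, and the optimised structure carries a single imaginary frequency of 421i cm-1. For the new carbon-carbon contact it has a C2-C9 distance of 2.09 Å at the transition state.

B: Against the forecast?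

A: The forecast of 2.30 Å for C2-C9 is 0.21 Å longer than the calculated value.

B: How is that gap closed in the end?

A: The path finishes with a C2-C9 distance of 1.55 Å at the product end of the path.

B: Now the sulfur side.

A: The bond starts with an S4-C6 distance of 1.85 Å at the reactant end of the path, and the saddle point shows an S4-C6 distance of 2.27 Å at the transition state. On this length, the forecast of 2.45 Å for S4-C6 is 0.18 Å longer than the calculated value.

B: Lengths of different kinds of bond are awkward to set side by side. How far has each bond come?

A: A word on the measure: the charges are IAO charges and the bond orders are of Wiberg's kind, in the IAO basis, at B3LYP-D3(BJ)/def2-SVP. By that measure C2-C9 has covered 46% of the way to its product bond order at the transition state, and S4-C6 has covered 48% of the way to its product bond order.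

B: And both at once?

A: On average the two forming and breaking bonds stand at 47% of their change in bond order. As for where the saddle point lies, the blind forecast that the transition state would be central holds: the saddle point is central.

B: Do the four bonds of the frame that only change order say anything?

A: On the sulfur and allyl side the calculation finds a C8-S4 bond order of 1.32 at the transition state and a C6-C5 bond order of 1.42. The two former double bonds show a C2-C8 bond order of 1.43 and a C5-C9 bond order of 1.44.

B: Does sulfur change its charge on the way?

A: It goes from 0.12 e on S4 at the reactant end of the path to -0.02 e on S4 at the transition state.

B: That leaves the energies. What is the convention?

A: For all of them the level is ωB97M-V/def2-TZVP//B3LYP-D3(BJ)/def2-SVP in the gas phase and the energies are given in electronic energy, unless something else is named; a barrier is counted from the minimum at the reactant end of the path. Between the two ends the step has a reaction energy in electronic energy between the minima at the two ends of the path at ωB97M-V/def2-TZVP//B3LYP-D3(BJ)/def2-SVP in the gas phase that comes to -2.1 kcal/mol.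

B: And the climb itself?

A: The chair saddle point stands at a barrier in electronic energy above the minimum at the reactant end of the path at ωB97M-V/def2-TZVP//B3LYP-D3(BJ)/def2-SVP in the gas phase that comes to 25.7 kcal/mol.

B: The verdict on that?

A: The blind forecast of 24.0 kcal/mol for the barrier in electronic energy above the minimum at the reactant end of the path at ωB97M-V/def2-TZVP//B3LYP-D3(BJ)/def2-SVP in the gas phase lies 1.7 kcal/mol under the calculated value and counts as a hit.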